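`C[C@H]1Cc2ncc(C#Cc3ccccc3)cc2[C:2](=[O:4])C1.[FeH2:1]<-1<-2(<-[C-]#[O+])<-[P:7](CC[NH:9]2CC[P:8]1(C(C)C)C(C)C)(C(C)C)C(C)C`

Two hydrides, H1a and H1b, sit next to the metal, Fe1, in this step: `C[C@H]1Cc2ncc(C#Cc3ccccc3)cc2[C:2](=[O:4])C1.[FeH2:1]<-1<-2(<-[C-]#[O+])<-[P:7](CC[NH:9]2CC[P:8]1(C(C)C)C(C)C)(C(C)C)C(C)C>>C[C@H]1Cc2ncc(C#Cc3ccccc3)cc2[C@H:2]([O-:4])C1.[FeH+:1]<-1<-2(<-[C-]#[O+])<-[P:8](C(C)C)(C(C)C)CC[NH:9]1CC[P:7]2(C(C)C)C(C)C`. The partner is a ketone, with C2 bonded to O4, in a carbocycle that carries a methyl group and is fused to a pyridine ring bearing a phenylethynyl group. N9, the amine nitrogen, holds H9. The ligands on Fe1 at the start include carbon monoxide and an amine pincer with two diisopropylphosphino arms. What happens here is a hydride transfer from iron to a carbonyl carbon, which gives an ion pair. As drawn, C2-H1b forms, and Fe1-H1b breaks. Behind both energies and geometries stands OrbMol v2, which is a neural network potential. All three points were computed with paired spins, as a singlet. The two molecules lie together as one complex at the start.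

The forecaster was given the drawing, the kind of step, the method and a note on the starting form, but no number. The forecaster reasoned that H1a and H1b stood opposite each other on Fe1, each a strong donor loosening the other's hold on iron, which left H1b unusually hydridic. It judged that the two electron-rich phosphine arms and the amine added to that push, while the lone carbon monoxide withdrew only a little. It reasoned that the ketone, fused to an electron-poor pyridine ring with an alkynyl group on it, made C2 a fairly good electrophile. H9 was expected to stay on N9 and hydrogen-bond to O4 throughout, the main comfort for the growing alkoxide. With no proton moving along with the hydride, charge had to separate in the gas phase, a cost the forecaster set against the tight ion pair and perhaps O4 drifting toward the vacated iron site. The forecaster therefore expected a modest barrier, lifted a little by losing the comfort of the starting complex and by the bulk of the ring, and a slightly uphill step, as a strong carbon-hydrogen bond formed while charge separated. It judged that a step that near thermoneutral called for a roughly central saddle, slightly late on the iron side.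

The saddle point comes first. C2-H1b reads 1.57 Å at the top of the barrier, and Fe1-H1b is 1.70 Å at the top of the barrier. At the top of the barrier O4···H9 stands at 1.84 Å, and N9-H9 is 1.03 Å at the top of the barrier. O4-C2 is 1.26 Å at the top of the barrier. Fe1-H1a is 1.53 Å at the top of the barrier. Fe1-N9 is 2.07 Å at the top of the barrier. At the top of the barrier Fe1-P7 comes to 2.22 Å, and at the top of the barrier Fe1-P8 is 2.23 Å. Bond lengths at the start and the end are left out, as too few were checked. The step ends at an ion pair, in which O4 is held by H9 on N9. At the end H1b still bridges to Fe1, though no bond is drawn.

OrbMol v2 approximates ωB97M-V/def2-TZVPD, and a small network taught at that level on like steps corrected its electronic energies. The electronic energies contain no zero-point energy, and a hydrogen moves in this step. The zero is the starting minimum, in gas-phase electronic energy. The step takes a climb of 13.3 kcal/mol to the saddle point. A single arrangement and conformer of the partners was followed, and a lower one is not ruled out. Counted from the start, the final form is 9.5 kcal/mol higher, and the final form faces an activation barrier of 3.8 kcal/mol for the way back.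

Now the verdicts. The guess for the barrier, 9.0 kcal/mol, was 4.3 kcal/mol too low. The guess for the end minus the start, 3.0 kcal/mol, proved 6.5 kcal/mol too low. The guess for C2-H1b in the transition state, 1.65 Å, lay 0.08 Å too long. The forecast of 1.70 Å for Fe1-H1b in the transition structure met the computed value. The remaining steps of the cycle were not calculated.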